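`C=C/[CH:2]=[N+:6](/C)[CH2-:7].C/[CH:8]=[CH:3]\CO`

C2 carries a vinyl group and is double-bonded to N6. N6 bears a methyl group and also C7, a methylene end with a formal negative charge, while N6 itself has the formal positive charge. On the other partner, C3 carries a hydroxymethyl group and C8 a methyl group, and these two carbons share a cis double bond. The whole step is drawn as `C=C/[CH:2]=[N+:6](/C)[CH2-:7].C/[CH:8]=[CH:3]\CO>>C=C[C@H:2]1[N:6](C)[CH2:7][C@H:8](C)[C@@H:3]1CO`. As drawn, from left to right, this step is a 1,3-dipolar cycloaddition of an azomethine ylide to an alkene. C2-C3 and C7-C8 form, and C2-N6 and C3-C8 drop to single bonds. The product is a five-membered ring with one nitrogen in it.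

The forecaster reasoned that conjugation with the vinyl group would lower the reactivity of the ylide. It reasoned that an alkene with only weakly donating groups would give a modest frontier-orbital match. The forecaster expected a barrier above that of an ylide adding to an activated alkene, and it expected that barrier to stay accessible. The forecaster reasoned that swapping a carbon-carbon pi bond and the delocalized ylide system for two new sigma bonds would make the step strongly exothermic.

Energies are given in electronic energy at ωB97M-V/def2-TZVP//B3LYP-D3(BJ)/def2-SVP in the gas phase and a barrier is counted from the separated molecules, unless something else is named. This step's numbers are for its endo transition state, which lies above the exo one. The calculation gives a 2.0 kcal/mol barrier in electronic energy above the separated molecules at ωB97M-V/def2-TZVP//B3LYP-D3(BJ)/def2-SVP in the gas phase. For the height of the climb, the blind forecast of 15.0 kcal/mol for the barrier in electronic energy above the separated molecules at ωB97M-V/def2-TZVP//B3LYP-D3(BJ)/def2-SVP in the gas phase proved 13.0 kcal/mol too high.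

That figure is bare electronic energy, and other kinds of energy can stand in its place. Next comes a 3.5 kcal/mol barrier in electronic energy with zero-point energy above the separated molecules at ωB97M-V/def2-TZVP//B3LYP-D3(BJ)/def2-SVP in the gas phase. The enthalpy of activation is the heat content of the saddle point minus that of the starting molecules, with the zero-point and thermal motion of the nuclei included. Enthalpy then gives a 2.9 kcal/mol barrier in enthalpy above the separated molecules at ωB97M-V/def2-TZVP//B3LYP-D3(BJ)/def2-SVP in the gas phase. Free energy brings a 16.8 kcal/mol barrier in free energy (harmonic, 1 atm) above the separated molecules at ωB97M-V/def2-TZVP//B3LYP-D3(BJ)/def2-SVP in the gas phase. The Grimme treatment of the low modes gives a 17.1 kcal/mol barrier in free energy (low modes after Grimme, 1 atm) above the separated molecules at ωB97M-V/def2-TZVP//B3LYP-D3(BJ)/def2-SVP in the gas phase. A change of standard state gives a 14.9 kcal/mol barrier in free energy (harmonic, 1 M) above the separated molecules at ωB97M-V/def2-TZVP//B3LYP-D3(BJ)/def2-SVP in the gas phase. With both the low-mode treatment and that standard state comes a 15.2 kcal/mol barrier in free energy (low modes after Grimme, 1 M) above the separated molecules at ωB97M-V/def2-TZVP//B3LYP-D3(BJ)/def2-SVP in the gas phase.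

The count can also start elsewhere, because the two partners first settle into a complex at the reactant end of the path. From that zero the calculation has an 11.0 kcal/mol barrier in electronic energy above the complex of the two partners at ωB97M-V/def2-TZVP//B3LYP-D3(BJ)/def2-SVP in the gas phase. The same zero carries a 13.1 kcal/mol barrier in free energy (harmonic, 1 M) above the complex of the two partners at ωB97M-V/def2-TZVP//B3LYP-D3(BJ)/def2-SVP in the gas phase.

Now to where the step leads. The step has a reaction energy that comes to -71.7 kcal/mol in electronic energy between the separate, relaxed molecules of the two sides at ωB97M-V/def2-TZVP//B3LYP-D3(BJ)/def2-SVP in the gas phase. On the energy of the whole step, the blind forecast of -42.0 kcal/mol for the reaction energy in electronic energy between the separate, relaxed molecules of the two sides at ωB97M-V/def2-TZVP//B3LYP-D3(BJ)/def2-SVP in the gas phase proved 29.7 kcal/mol too high. The path has a reaction energy that comes to -60.8 kcal/mol in electronic energy between the minima at the two ends of the path at ωB97M-V/def2-TZVP//B3LYP-D3(BJ)/def2-SVP in the gas phase. The same path shows a reaction energy that comes to -49.9 kcal/mol in electronic energy between the minima at the two ends of the path at B3LYP-D3(BJ)/def2-SVP in the gas phase.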